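`Fc1ccc([Se@:8]([CH2:4][CH3:9])=[O:6])cc1`

The bonds H9-O6, H9-C9 and C4-Se8 are the ones to make and break in `Fc1ccc([Se@:8]([CH2:4][CH3:9])=[O:6])cc1>>[CH2:9]=[CH2:4].Fc1ccc([Se:8][OH:6])cc1`. The step drawn here, read from left to right, is a selenoxide syn elimination. The reactant is an ethyl aryl selenoxide: Se8 carries O6 by a double bond, the ethyl group through its methylene carbon C4, and a benzene ring with fluorine at the position para to selenium. Se8 is drawn with a defined configuration. C9 is the methyl carbon of the ethyl group, and H9 is one of its three hydrogens. C4 bears two hydrogens, and neither C4 nor C9 carries a substituent other than hydrogen, apart from their bond to each other and the bond from C4 to selenium. On the product side stand two molecules. One is ethene, in which C9-C4 rises to a double bond. The other is the selenenic acid of the same fluorinated ring, in which selenium carries the ring and the hydroxyl oxygen O6. H9 passes from C9 to O6, and the new H9-O6 bond completes the hydroxyl group. C4-Se8 breaks, which parts both carbons from selenium. The selenium-oxygen bond, double in the reactant, is drawn single in the selenenic acid. Only the level of the energy changes: the geometries are those of B3LYP-D3(BJ)/def2-SVP; the comparison is of electronic energies in the gas phase; each reaction energy is taken between the separate, relaxed molecules of the two sides. At B3LYP/def2-SVP this step's reaction energy is 0.1 kcal/mol; at B3LYP-D3(BJ)/def2-SVP it is 6.3 kcal/mol: the reaction energy shifts by +6.2 kcal/mol. Among the 99 steps counted for this class, the median shift is +8.2 kcal/mol, with eight of ten between +6.4 kcal/mol and +11.7 kcal/mol; among those counted, this step lies under that span. On a further step of the class, the class's rule gives its reaction energy at B3LYP-D3(BJ)/def2-SVP as the one at B3LYP/def2-SVP plus 8.2 kcal/mol, give or take 3.5 kcal/mol, as far as that span reaches from the median; the margin tells how well the one level can stand in for the other in this class, not how accurate either is. On this step: 0.1 kcal/mol plus 8.2 kcal/mol gives 8.3 kcal/mol, against 6.3 kcal/mol at B3LYP-D3(BJ)/def2-SVP; the difference, 2.0 kcal/mol, is inside the margin; a step beyond the span's end nearer the median can still lie inside the margin, which is the span's longer side.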